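Start with what sits on the reacting atoms. The diene `C[C:4]1=[CH:2][CH:3]=[CH:7]C1` is a five-membered ring whose two diene ends are C4 and C7. C4 carries a methyl group and no hydrogen, while C7 carries one hydrogen and nothing else. The partner `N#C[C:5]#[CH:1]` is an alkyne with two unlike ends as well: C5 bears the cyano group and C1 bears a hydrogen. Two unlike ends on each molecule mean two ways of putting them together.

On path 2 the substituted ends meet. The bonds C4-C5 and C7-C1 form, giving `C[C@:4]12[CH:2]=[CH:3][C@H:7]([CH:1]=[C:5]1C#N)C2`, in which the cyano-bearing carbon is attached to the methyl-bearing bridgehead. On path 1 the pairing is crossed. The bonds C4-C1 and C7-C5 form, giving `C[C@@:4]12[CH:2]=[CH:3][C@@H:7](C1)[C:5](C#N)=[CH:1]2`, where the cyano-bearing carbon is attached to the bridgehead that carries hydrogen. The rest of the change looks alike in both drawings. C2-C3 rises to a double bond. C4-C2 and C3-C7 each drop to a single bond. The alkyne ends up as a double bond in the new bicycle. In each case the reacting atoms form a ring of six atoms at the transition state.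

What would one say from the drawings alone? The forecaster reasoned that the methyl group would feed electron density into the diene and make the far end, C7, its most reactive carbon. It reasoned that the cyano group would make the hydrogen-bearing alkyne carbon C1 the end most ready to accept electrons. The best pairing should then join C7 with C1. The forecaster pictured that bond running ahead of its partner, with positive character left on C4, where the methyl group could support it. The forecaster judged that the nearness of the cyano group to the methyl-bearing carbon would take away only part of this advantage. The forecaster expected that path 2 would have the lower barrier, by a small but real margin.

For the energies, the level is ωB97M-V/def2-TZVP//B3LYP-D3(BJ)/def2-SVP in the gas phase and the energies are given in electronic energy, unless something else is named; a barrier is counted from the separated molecules. On the question of the barriers, the blind forecast that path 2 would have the lower barrier does not hold: the barrier in electronic energy above the separated molecules at ωB97M-V/def2-TZVP//B3LYP-D3(BJ)/def2-SVP in the gas phase on path 2, 15.7 kcal/mol, and that on path 1, 15.4 kcal/mol, are about the same. Set against each other, the barrier in electronic energy above the separated molecules at ωB97M-V/def2-TZVP//B3LYP-D3(BJ)/def2-SVP in the gas phase of path 1 and that of path 2 lie 0.3 kcal/mol apart, which counts as about the same. The outcome for the two products is the next thing to ask about, and here the reaction energy in electronic energy between the separate, relaxed molecules of the two sides at ωB97M-V/def2-TZVP//B3LYP-D3(BJ)/def2-SVP in the gas phase on path 2, -40.6 kcal/mol, and that on path 1, -40.0 kcal/mol, are about the same.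

The two saddle points are worth a look at the geometry. Where the substituted ends meet, C4-C5 at the transition state of path 2, 2.88 Å, is longer than C7-C1, 1.96 Å. In the crossed pairing, C4-C1 at the transition state of path 1, 2.10 Å, is shorter than C7-C5, 2.43 Å.

How far have the new bonds come at these points? To put this in numbers, bond orders are Wiberg bond orders in the IAO basis, at B3LYP-D3(BJ)/def2-SVP. In the first geometry, C7-C1 is further along than C4-C5 at the transition state of path 2. In the other, at the transition state of path 1, C7-C5 is less advanced than C4-C1. In both cases the bond further along is the one to the hydrogen-bearing alkyne carbon C1. As a measure of how evenly each pair of bonds closes, the synchronicity at the transition state of path 2, 0.44, is smaller than that at the transition state of path 1, 0.76. Averaged over each pair, the mean share of their change in bond order that the two forming bonds have made at the transition state of path 2, 30%, and that at the transition state of path 1, 31%, are about the same. As to the place of the saddle point along the way, the transition state is early in both paths.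

One further check is the energy at the method used for the geometries, where the barrier in electronic energy above the separated molecules at B3LYP-D3(BJ)/def2-SVP in the gas phase on path 1, 10.2 kcal/mol, is higher than that on path 2, 7.1 kcal/mol. Back at the main convention of the energies, path 1 and path 2 lie too close to name a winner.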